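`C[CH:7]=[CH2:1].[H]/N=[CH:4]/[O:8]C`

The bonds to be made and broken lie among C4, C7, C1 and O8 in `C[CH:7]=[CH2:1].[H]/N=[CH:4]/[O:8]C>>[H]/N=[CH:4]/[CH:7](C)[CH2:1][O:8]C`. A class here gathers steps in which the same bonds change; in this step a carbon-carbon bond forms, a carbon-oxygen bond forms, a carbon-oxygen bond breaks and a carbon-carbon double bond becomes a single bond; its fellow members are steps that start from two molecules, from a public data set, recomputed here. The sorting looks at the changing bonds and at which of them share an atom, at nothing beyond in the molecules; the members hold up to 10 non-hydrogen atoms.

What are the two molecules? The alkene `[CH2:1]=[CH:7]C` is propene: C7 carries a methyl group and one hydrogen, and C1 is its methylene end, joined to C7 by the double bond. The other molecule, `[H]/N=[CH:4]/[O:8]C`, is an imine: its carbon C4 carries one hydrogen and the oxygen O8 and is double-bonded to a nitrogen bearing a hydrogen, and O8 carries a methyl group. The four reacting atoms are the two alkene carbons, together with the carbon and the oxygen of the imine's carbon-oxygen single bond.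

What happens at these four atoms? C4-O8 breaks. C4-C7 forms and O8-C1 forms, while C7-C1 drops to a single bond. At the saddle point the reacting atoms form a ring of four atoms.

What is new in the product? In `[H]/N=[CH:4]/[CH:7](C)[CH2:1][O:8]C` the new bonds are C4-C7 and O8-C1: C4 now bears C7 in place of O8, C7 bears C4 beside its methyl group and C1, and the methylene carbon C1 bears the methoxy oxygen O8.

Electronic energies in the gas phase, barriers from the separated molecules; both levels on geometries from B3LYP-D3(BJ)/def2-SVP. +5.3 kcal/mol: by so much this step's barrier moves from B3LYP-D3(BJ)/def2-SVP, 62.9 kcal/mol, to ωB97M-V/def2-TZVP, 68.2 kcal/mol. In its class, 179 steps computed alike, the same change comes to +5.3 kcal/mol in the median and to between +2.7 kcal/mol and +9.2 kcal/mol in eight of ten: this step lies inside that span. The barrier at ωB97M-V/def2-TZVP of a next step computed alike is estimated by its barrier at B3LYP-D3(BJ)/def2-SVP with the class's median added, give or take 3.9 kcal/mol: the sum lay that near in eight of ten or more of the steps counted. If nothing is added, this step's barrier at B3LYP-D3(BJ)/def2-SVP is 5.3 kcal/mol off the one at ωB97M-V/def2-TZVP; the class's median added gives a sum of 68.2 kcal/mol, 0.0 kcal/mol away: within the allowance. This step is itself among the 179 steps counted.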